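How high is the barrier of this step, and how much does that number depend on the level of theory?

Good question, and the place to begin is the drawing. Here is the step: `c1ccc([C:2]#[N+:1][S-:4])cc1.CS[C:5](C)=[CH2:6]>>CS[C@@:5]1(C)[S:4][N:1]=[C:2](c2ccccc2)[CH2:6]1`. On the left, C2 carries a phenyl ring and is drawn triple-bonded to N1. N1 bears the formal positive charge, and its neighbour S4 bears the formal negative one. In the second molecule, C5 carries a methyl group and a methylthio group, while C6 is a methylene end. Two bonds form, C2-C6 and S4-C5, and the two alkene carbons end up in a ring of five atoms, completed by S4, N1 and C2. C6-C5 drops to a single bond, and C2-N1 is drawn double on the right. As drawn, from left to right, this step is a 1,3-dipolar cycloaddition of a nitrile sulfide to an alkene.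

The saddle point and the minima on both sides of it were optimised at B3LYP-D3(BJ)/def2-SVP in gas phase. Every other level here is a single point on those same geometries. Two questions are open. What does a single point at B3LYP/6-31G(d) do to the barrier? And what does one at M06-2X/def2-TZVP do?

Let us fix the reference for everything from here on: energies are given in electronic energy at B3LYP-D3(BJ)/def2-SVP in the gas phase and a barrier is counted from the separated molecules, unless something else is named. For the first of the two single points, with B3LYP-D3(BJ)/def2-SVP as the reference, B3LYP/6-31G(d)//B3LYP-D3(BJ)/def2-SVP gives a barrier, counted from the separated molecules, that is 10.3 kcal/mol higher, in electronic energy in the gas phase. For the second, with B3LYP-D3(BJ)/def2-SVP as the reference, M06-2X/def2-TZVP//B3LYP-D3(BJ)/def2-SVP gives a barrier, counted from the separated molecules, that is 7.5 kcal/mol higher, in electronic energy in the gas phase.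

Now you can have the barriers themselves, in the same order, with the geometry's own level in front. Level after level on the same structures (the saddle point and the minima on both sides, from B3LYP-D3(BJ)/def2-SVP), the barrier in electronic energy above the separated molecules in the gas phase reads 2.9 kcal/mol at B3LYP-D3(BJ)/def2-SVP, 13.2 kcal/mol at B3LYP/6-31G(d) and 10.4 kcal/mol at M06-2X/def2-TZVP.

You will want the other end of the step as well. How much energy separates the two sides? The geometry's own level comes with a -45.6 kcal/mol reaction energy at B3LYP-D3(BJ)/def2-SVP in the gas phase, in electronic energy, between the separate, relaxed molecules of the two sides. The next level brings a -33.8 kcal/mol reaction energy at B3LYP/6-31G(d)//B3LYP-D3(BJ)/def2-SVP in the gas phase, in electronic energy, between the separate, relaxed molecules of the two sides. The third brings a -45.8 kcal/mol reaction energy at M06-2X/def2-TZVP//B3LYP-D3(BJ)/def2-SVP in the gas phase, in electronic energy, between the separate, relaxed molecules of the two sides.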